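The groups at the reacting atoms can be read from `[H]/N=[C:2](\C)[N:5](N)C[C:9](O)=[O:6]>>[H]/N=[C:2](\C)[O:6][C:9]1(O)C[N:5]1N`. C2 carries a methyl group and an imine nitrogen bearing one hydrogen, and its third neighbour is N5. N5 carries an amino group and a methylene carbon besides C2. That methylene carbon joins N5 to C9, the carbon of a carboxylic acid group, where O6 is the doubly bonded oxygen and a hydroxyl group is the other substituent. The steps of its class are taken from two public data sets and computed anew: those in which the same pattern of bonds between the same elements forms, breaks and changes in order.

What kind of molecule starts the step? It is a single open chain with no ring, so every reacting atom lies in the same molecule. N5 and C9 stand two bonds apart, across the methylene carbon. C2 and O6 stand four bonds apart, along the path through N5, the methylene carbon and C9.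

Which bonds change? Two bonds form and one breaks. N5-C9 forms, C2-O6 forms and N5-C2 breaks, all in the same step. C9-O6 drops to a single bond. At the saddle point, N5, C9, O6 and C2 make up a ring of four atoms. No hydrogen changes place, and the methyl, amino and hydroxyl groups stay on the atoms that carry them as drawn.

What is new in the product? It contains a three-membered ring of N5, the methylene carbon and C9. C9 now has four single bonds, to N5, the methylene carbon, the hydroxyl oxygen and O6. O6 bridges C9 and C2, and C2 still has its methyl group and its double bond to the imine nitrogen.

The geometries come from B3LYP-D3(BJ)/def2-SVP; the barriers, electronic energies in the gas phase, count from the minimum at the reactant end of the path. This step's barrier reads 88.0 kcal/mol at B3LYP/def2-SVP and 87.8 kcal/mol at B3LYP-D3(BJ)/def2-SVP, a move by -0.2 kcal/mol. The class's own record, 96 steps computed alike: a median move of -0.3 kcal/mol, eight of ten from -1.0 kcal/mol to +0.2 kcal/mol: this step lies inside that span. The class's median move, -0.3 kcal/mol, is small: what counts on a next step of this class computed alike is the allowance: the barrier at B3LYP/def2-SVP with the median added came within 0.7 kcal/mol of the barrier at B3LYP-D3(BJ)/def2-SVP in eight of ten or more of these steps. On this step itself 88.0 kcal/mol with the median added gives 87.7 kcal/mol, 0.1 kcal/mol from the 87.8 kcal/mol at B3LYP-D3(BJ)/def2-SVP: within that allowance; without the median added the miss is 0.2 kcal/mol; this step is one of the 96 steps counted.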